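`CC[CH2:3][C:5](=[O:8])[N-:4][N+:6](C)(C)C`

C3-N4, C3-C5 and N4-N6 are the three bonds at stake in `CC[CH2:3][C:5](=[O:8])[N-:4][N+:6](C)(C)C>>CC[CH2:3][N:4]=[C:5]=[O:8].C[N:6](C)C`. The step drawn here, read from left to right, is a Curtius-type rearrangement of an N-acyl aminimide, the carbon group passing from the acyl carbon to nitrogen as the tertiary amine leaves.

What is the starting molecule? It is `CC[CH2:3][C:5](=[O:8])[N-:4][N+:6](C)(C)C`, a single species with two opposite formal charges on neighbouring atoms: N4 is negative, N6 is positive, and the molecule as a whole is neutral. N6 bears three methyl groups besides N4. C5 is the carbonyl carbon, double-bonded to O8 and single-bonded to N4 and C3. C3 is a methylene group whose other carbon neighbour belongs to an ethyl group.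

What stands on the product side? There are two uncharged molecules: propyl isocyanate, `CC[CH2:3][N:4]=[C:5]=[O:8]`, and trimethylamine, `C[N:6](C)C`. Trimethylamine holds N6 with its three methyl groups. In the isocyanate, C5 has two partners, N4 and O8, each joined by a double bond, and N4 carries the propyl chain through C3.

Which bonds differ between the two sides? C3-N4 is the one new bond. C3-C5 breaks, and N4-N6 breaks, which makes two bonds lost. C5-N4 rises to a double bond.

All energies are electronic energies in the gas phase; both levels are run on one set of geometries, from B3LYP-D3(BJ)/def2-SVP; by reaction energy is meant the difference between the separate, relaxed molecules of the two sides. From M06-2X/def2-TZVP to ωB97M-V/def2-TZVP this step's reaction energy goes from -16.3 kcal/mol to -15.0 kcal/mol: the reaction energy shifts by +1.3 kcal/mol. Among the 33 steps counted for this class, the shift has a median of +1.1 kcal/mol, eight of ten from +0.7 kcal/mol to +1.3 kcal/mol; this step, one of those counted, lies at the upper end of that span. With a further step of this class in hand, its reaction energy at M06-2X/def2-TZVP plus 1.1 kcal/mol stands for the one at ωB97M-V/def2-TZVP, allowing 0.4 kcal/mol, that span's farthest reach from its median; the margin tells how well the one level can stand in for the other in this class, not how accurate either is. Applied to this step, the rule turns -16.3 kcal/mol into -15.2 kcal/mol (plus 1.1 kcal/mol); the calculation at ωB97M-V/def2-TZVP has -15.0 kcal/mol, a gap of 0.2 kcal/mol, inside the margin; without the median shift the two values lie 1.3 kcal/mol apart.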